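Right, one step, and I take it slowly. I start at the reactant end and read the drawing: `Cl[Si:1]Cl.C[SiH:7](C)C1CC1>>C[Si:7](C)(C1CC1)[SiH:1](Cl)Cl`

As drawn, from left to right, this step is an insertion of a silylene into the Si-H bond of a hydrosilane.

I take the left side. Si1 carries two chlorine atoms and nothing else, so it has two bonds. Si7 carries two methyl groups, a cyclopropyl ring and H7, so it has four. The ring has three carbon atoms.

Now the right side. Si7 still carries both methyl groups and the ring. Its fourth bond now goes to Si1. Si1 carries the two chlorine atoms, Si7 and the former H7. So H7 has changed its silicon. Nothing leaves: the right side holds every atom of both molecules on the left.

I write down what must change. Si1-Si7 forms. Si1-H7 forms. Si7-H7 breaks. That makes two bonds that form and one that breaks. No carbon atom takes part in any bond on my list. The chlorine atoms and the ring stand as drawn on both sides, so I leave them alone. My list holds three atoms: Si1, Si7 and H7.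

That is all the drawing gives me. Next I need energies. The level is B3LYP-D3(BJ)/def2-SVP in the gas phase, the energies are given in electronic energy and a barrier is counted from the complex of the two partners, unless something else is named. I follow the three bonds by length and by order. By bond order is meant the Wiberg bond order in the IAO basis.

I go to Si1, Si7 and H7 and take the three distances among them. 25% of the way along the stretch of the path in which the bonds change, the electronic energy at B3LYP-D3(BJ)/def2-SVP in the gas phase lies 15.8 kcal/mol above the complex of the two partners; Si1-Si7 measures 2.70 Å (bond order 0.24), Si1-H7 measures 1.77 Å (0.38), Si7-H7 measures 1.57 Å (0.55).

The path has a single stage.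

Where does the transition state lie? 55% of the stretch of the path in which the bonds change lies before the transition state.

And how do the three bonds stand there, as a set? At the transition state the three forming and breaking bonds stand, on average, at 55% of their change in bond order; under 40% counts as early and over 60% as late, so it is central; the per cent of the stretch measures something else, the place on the way.

How high is that transition state? In the calculation the climb comes out as a 23.3 kcal/mol barrier above the complex of the two partners, in electronic energy at B3LYP-D3(BJ)/def2-SVP in the gas phase. Beside it stands an 18.9 kcal/mol barrier above the complex of the two partners, in electronic energy at ωB97M-V/def2-TZVP//B3LYP-D3(BJ)/def2-SVP in the gas phase.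

I go on toward the product end. Si7-H7 is the bond that breaks, so I look there again, with Si1-Si7 and Si1-H7 beside it. 97% of the way along the stretch of the path in which the bonds change, the electronic energy at B3LYP-D3(BJ)/def2-SVP in the gas phase lies 7.1 kcal/mol above the complex of the two partners; Si1-Si7 measures 2.35 Å (bond order 0.83), Si1-H7 measures 1.53 Å (0.86), Si7-H7 measures 2.39 Å (0.03). The path goes on beyond the point at 97% of that stretch: the energy there is still 32.3 kcal/mol above the minimum at the product end of the path. The whole step comes out at a reaction energy of -25.2 kcal/mol between the minima at the two ends of the path, in electronic energy at B3LYP-D3(BJ)/def2-SVP in the gas phase.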